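Which bonds have to be made and broken, and between which labelled atoms, in `C[C:3]#[N+:2][S-:6].CC(C)N(C)[C:9]#[N:5]>>CC(C)N(C)[c:9]1[s:6][n:2][c:3](C)[n:5]1`?

The step drawn here, read from left to right, is a 1,3-dipolar cycloaddition of a nitrile sulfide to a cyano group.

Two bonds form: C3-N5 and S6-C9. On the left side, C3 and S6 lie in one molecule, and N5 and C9 lie in the other. No pair of atoms bonded on the left is apart on the right, so no bond breaks outright.

What becomes of the two triple bonds? C3-N2 is drawn triple in the nitrile sulfide and N5-C9 is drawn triple in the cyano group. On the right, each of them is a bond of the new ring.

What are the two molecules on the left? The nitrile sulfide is an open chain that runs from C3 through N2 to S6, with a formal positive charge on N2 and a formal negative charge on S6. The other molecule is a tertiary amine whose nitrogen carries the cyano group.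

What sits at the reacting atoms? C3 carries a methyl group. C9 carries the amine nitrogen, which bears a methyl group and an isopropyl group. S6 and N5 carry no substituent.

What stands on the right? It is a single molecule with no formal charges, built on a five-membered ring that runs S6, N2, C3, N5, C9 and closes back to S6.

The two reaction energies told here are taken between the separate, relaxed molecules of the two sides, as the product side's energy less the reactant side's; throughout this class two molecules become one; geometries, harmonic frequencies and energies are all computed at B3LYP-D3(BJ)/def2-SVP in the gas phase.

The correction of this step is +3.9 kcal/mol: its reaction energy is -59.7 kcal/mol in electronic energy and -55.8 kcal/mol with zero-point energy.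

The correction is a change in zero-point energy, the energy that every vibration keeps even at absolute zero: two molecules end as one, so free motion has turned into further vibrations, and the product side holds more zero-point energy.

Over 22,029 computed steps of every class in which two molecules become one (up to 28 non-hydrogen atoms), the middle one of the corrections is +4.5 kcal/mol; four in five stay between +3.4 kcal/mol and +5.6 kcal/mol; without a class to go by, the estimate is the electronic reaction energy plus 4.5 kcal/mol, give or take 1.1 kcal/mol. That count is mostly of cycloadditions, though, and a whole class of any kind can lie outside its margin.

For the 61 steps counted in this class alone the correction has a median of +3.7 kcal/mol and spans +3.4 kcal/mol to +4.9 kcal/mol in four cases of five; this step's own correction lies inside that range.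

For a further step of the class: add 3.7 kcal/mol to its electronic reaction energy to obtain the one with zero-point energy; margin 1.2 kcal/mol, that range's farthest reach from its median; neither margin says how accurate a reaction energy is at this level: each measures the spread of the correction.

Here the rule by the count of molecules yields -55.2 kcal/mol and the calculation -55.8 kcal/mol: a gap of 0.6 kcal/mol, inside that rule's margin of 1.1 kcal/mol.

The class's rule, worked likewise: -59.7 kcal/mol plus 3.7 kcal/mol gives -56.0 kcal/mol, 0.2 kcal/mol from the computed -55.8 kcal/mol, inside the class's margin of 1.2 kcal/mol; of the two the class's rule lands nearer.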